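In `O=[C:4]1[CH2:6][CH2:2][C@@H:7]1c1ccncc1>>O=[C:4]=[CH2:6].c1cc([CH:7]=[CH2:2])ccn1`, which bonds have to be made and broken? As drawn, from left to right, this step is a [2+2] cycloreversion of a cyclobutanone to a ketene and an alkene. Two bonds break, C6-C2 and C7-C4, and they share no atom. No bond forms between atoms that are unbonded in the reactant.

Where do these bonds sit? Read the ring of the reactant, `O=[C:4]1[CH2:6][CH2:2][C@@H:7]1c1ccncc1`, starting at the carbonyl carbon. C4 carries the oxygen through a double bond and is joined to C6 and to C7. C6 is joined to C2, and C2 is joined to C7, so four carbons make up the ring of this cyclobutanone.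

What sits on those four atoms? C6 and C2 are methylene carbons, each with two hydrogens. C7 bears one hydrogen and a pyridine ring, attached through the ring carbon opposite the nitrogen, and the drawing gives C7 a defined configuration. C4 bears no hydrogen at all. The pyridine ring and its nitrogen take no part in the bond changes as drawn.

And what becomes of the two ring bonds that survive? C6-C4 rises to a double bond, and this gives the ketene `[CH2:6]=[C:4]=O`: C4 now bears two double bonds, one to oxygen and one to C6, and C6 has its two hydrogens. C2-C7 rises to a double bond, and this gives the alkene `[CH2:2]=[CH:7]c1ccncc1`: C2 is a terminal methylene, and C7, with its hydrogen and its pyridine ring, is no longer a stereocentre.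

Gas phase, electronic energies, barriers from the reactant at its lowest located minimum; the geometries come from B3LYP-D3(BJ)/def2-SVP. -3.8 kcal/mol: by so much this step's barrier moves from B3LYP-D3(BJ)/def2-SVP, 53.0 kcal/mol, to B3LYP-D3(BJ)/def2-TZVP, 49.2 kcal/mol. That move has a median of -3.5 kcal/mol in its class (44 steps computed alike) and runs from -4.3 kcal/mol to -3.1 kcal/mol in eight of ten: this step lies inside that span. A next step of this class computed alike: its barrier at B3LYP-D3(BJ)/def2-SVP plus the class's median, give or take 0.8 kcal/mol, is what to expect at B3LYP-D3(BJ)/def2-TZVP: it held in eight of ten or more of these steps. For this step the sum is 49.5 kcal/mol and the barrier at B3LYP-D3(BJ)/def2-TZVP 49.2 kcal/mol: 0.3 kcal/mol apart, within the allowance; taken as it is, the barrier at B3LYP-D3(BJ)/def2-SVP misses that at B3LYP-D3(BJ)/def2-TZVP by 3.8 kcal/mol; this step is itself among the 44 steps counted.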